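Notes on this pair, starting from what is drawn. The nitrone `C1CC1[N+:9](=[CH2:5])[O-:4]` has two reacting ends: C5, a bare methylene end double-bonded to N9, and O4, single-bonded to N9 and carrying the formal negative charge. N9 holds the formal positive charge and the cyclopropyl group. The alkyne `CN(C)C(=O)C[C:1]#[CH:3]` also has two reacting atoms: C3 is the terminal carbon with its hydrogen, and C1 carries a methylene group that leads on to the dimethylamide group. That methylene stands between the carbonyl and the triple bond.

Two ends on each partner give two ways of pairing them. In `C1CC1[N+:9](=[CH2:5])[O-:4].CN(C)C(=O)C[C:1]#[CH:3]>>CN(C)C(=O)C[C:1]1=[CH:3][O:4][N:9](C2CC2)[CH2:5]1`, the substituted carbon at carbon path, C5-C1 and O4-C3 form. In `C1CC1[N+:9](=[CH2:5])[O-:4].CN(C)C(=O)C[C:1]#[CH:3]>>CN(C)C(=O)C[C:1]1=[CH:3][CH2:5][N:9](C2CC2)[O:4]1`, the substituted carbon at oxygen path, C5-C3 and O4-C1 form. Either product is a five-membered ring of O4, N9, C5, C1 and C3, with the substituent on C1 beside C5 in one ring and beside O4 in the other. In both, C5-N9 drops to a single bond, and the triple bond between C1 and C3 ends up as a ring double bond.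

What would one guess from the drawings alone? The forecaster reasoned that the methylene would insulate the carbonyl from the triple bond, leaving an alkyl-type substituent with weak inductive withdrawal. The larger orbital coefficients were expected on C5 and on the terminal C3, and that would pair those two atoms. The forecaster thought that the slender oxygen should sit next to the substituted carbon, and that this would keep the amide-bearing methylene away from C5. The forecaster expected that the substituted carbon at oxygen path would have the lower barrier. The forecaster reasoned that an unconjugated substituent should open a real gap, and it guessed how wide.

Energies next: energies are given in electronic energy at ωB97M-V/def2-TZVP//B3LYP-D3(BJ)/def2-SVP in the gas phase and a barrier is counted from the separated molecules, unless something else is named. On the direction of the split, the blind forecast that the substituted carbon at oxygen path would have the lower barrier holds: the barrier in electronic energy above the separated molecules at ωB97M-V/def2-TZVP//B3LYP-D3(BJ)/def2-SVP in the gas phase on the substituted carbon at carbon path, 13.0 kcal/mol, is higher than that on the substituted carbon at oxygen path, 11.5 kcal/mol. The blind forecast of 2.0 kcal/mol for the gap by which the substituted carbon at oxygen path would lie below the other, both barriers taken in electronic energy above the separated molecules at ωB97M-V/def2-TZVP//B3LYP-D3(BJ)/def2-SVP in the gas phase, came out 0.5 kcal/mol too large, which counts as a hit.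

Side by side, the barrier in electronic energy above the separated molecules at ωB97M-V/def2-TZVP//B3LYP-D3(BJ)/def2-SVP in the gas phase of the substituted carbon at carbon path lies 1.5 kcal/mol above that of the substituted carbon at oxygen path. The substituted carbon at oxygen path is favoured over the substituted carbon at carbon path, of the paths computed. A second pair of barriers: the barrier in electronic energy above the separated molecules at B3LYP-D3(BJ)/def2-SVP in the gas phase on the substituted carbon at carbon path, 7.7 kcal/mol, is higher than that on the substituted carbon at oxygen path, 5.2 kcal/mol. At the product end of each path, the reaction energy in electronic energy between the separate, relaxed molecules of the two sides at ωB97M-V/def2-TZVP//B3LYP-D3(BJ)/def2-SVP in the gas phase on the substituted carbon at carbon path, -51.1 kcal/mol, is higher than that on the substituted carbon at oxygen path, -52.9 kcal/mol.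

Now the transition states. The bond orders are of Wiberg's kind, in the IAO basis and the charges are IAO charges, at B3LYP-D3(BJ)/def2-SVP. The two paths share their position: the transition state is early in both paths. The two paths are about the same in the mean share of their change in bond order that the two forming bonds have made and the charge on C5, all at the transition state.

They part on how evenly the two new bonds form: the synchronicity at the transition state of the substituted carbon at carbon path, 0.93, is larger than that at the transition state of the substituted carbon at oxygen path, 0.82. Looking at the bonds themselves, at the transition state of the substituted carbon at carbon path, C5-C1 and O4-C3 are about equally far along.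

Turning to the alkyne carbons, the calculation has C1 with a charge of -0.09 e at the transition state of the substituted carbon at carbon path and C3 with a charge of -0.17 e. Beside them stand C1 with a charge of 0.04 e at the transition state of the substituted carbon at oxygen path and C3 with a charge of -0.26 e. On the nitrone oxygen, the charge on O4 at the transition state of the substituted carbon at carbon path, -0.43 e, is more positive than that at the transition state of the substituted carbon at oxygen path, -0.48 e.

Does the charge on O4 go along with the barrier here?

In this pair the lower barrier in electronic energy above the separated molecules at ωB97M-V/def2-TZVP//B3LYP-D3(BJ)/def2-SVP in the gas phase goes with the more negative charge on O4 at the transition state.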